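`CC(=O)[C:7]#[N+:9][O-:8].C[C:4]#[C:2]C1CCC1`

C7 of `CC(=O)[C:7]#[N+:9][O-:8]` carries an acetyl group, and from C7 the chain runs through N9, with a formal plus charge, to O8, with a formal minus charge. In `C[C:4]#[C:2]C1CCC1`, C4 of the triple bond carries a methyl group and C2 carries a cyclobutyl ring. Drawn whole, the step is `CC(=O)[C:7]#[N+:9][O-:8].C[C:4]#[C:2]C1CCC1>>CC(=O)[c:7]1[n:9][o:8][c:2](C2CCC2)[c:4]1C`.

The step drawn here, read from left to right, is a 1,3-dipolar cycloaddition of a nitrile oxide to an alkyne.

What stands on the right? It is one molecule made from the two on the left, `CC(=O)[c:7]1[n:9][o:8][c:2](C2CCC2)[c:4]1C`, and it contains a ring of five atoms: C7, N9, O8, C2 and C4, in that sequence round the ring.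

Which bonds are new? Two bonds form. C7-C4 closes between the carbon bearing the acetyl group and the carbon bearing the methyl group. O8-C2 closes between the oxygen and the carbon bearing the cyclobutyl ring.

Between which atoms does a bond vanish? Between none of them: C7-N9 and C4-C2, both drawn triple on the left, stand as ring bonds on the right.

What becomes of the formal charges? N9 and O8 carry none in the product as drawn.

Only the level of the energy changes: the geometries are those of B3LYP-D3(BJ)/def2-SVP; each reaction energy is taken between the separate, relaxed molecules of the two sides; electronic energies in the gas phase are used throughout. This step's reaction energy reads -77.0 kcal/mol at B3LYP/def2-SVP and -84.3 kcal/mol at B3LYP-D3(BJ)/def2-SVP: the reaction energy shifts by -7.3 kcal/mol. For this class (231 counted steps), shifts run from -8.5 kcal/mol to -5.4 kcal/mol in eight cases of ten, with a median of -7.0 kcal/mol; among those counted, this step lies inside that span. As to a further step of the class, the reaction energy at B3LYP-D3(BJ)/def2-SVP is estimated as the one at B3LYP/def2-SVP less 7.0 kcal/mol, with a margin of 1.6 kcal/mol (how far the span above reaches from its median); it is the shift's spread that the margin measures: how near either level comes to the true value is another matter. On this step: -77.0 kcal/mol less 7.0 kcal/mol gives -84.0 kcal/mol; the calculation at B3LYP-D3(BJ)/def2-SVP has -84.3 kcal/mol; the difference, 0.3 kcal/mol, is inside the margin.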